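`FC(F)[C@@:9]12O[C@@H:5]([CH:1]=[CH:2]1)[C:3](C(F)(F)F)=[C:7]2C(F)(F)F>>FC(F)[c:9]1o[cH:5][c:3](C(F)(F)F)[c:7]1C(F)(F)F.[CH:2]#[CH:1]`

`FC(F)(F)[C:3]1=[C:7](C(F)(F)F)[C@@:9]2(c3ccco3)O[C@@H:5]1[CH:1]=[CH:2]2>>FC(F)(F)[c:3]1[c:7](C(F)(F)F)[c:9](-c2ccco2)o[cH:5]1.[CH:2]#[CH:1]`

As drawn, from left to right, either reaction is a retro-Diels-Alder loss of an alkyne from a 7-oxanorbornadiene to a furan.

The single change between the two structures is the group on C9: a difluoromethyl group in the difluoromethyl member, a 2-furyl group in the 2-furyl member, bound to C9 through a ring carbon next to the furan oxygen. Each reactant is a bicycle, a six-membered carbon ring spanned by one oxygen bridge. The bridgeheads C9 and C5 are joined by that oxygen atom, by the double-bonded pair C2 and C1, and by the double-bonded pair C7 and C3. C5 bears a hydrogen atom, and C3 and C7 each bear a trifluoromethyl group. In both reactions C9-C2 and C5-C1 break, and no bond forms between atoms that are apart in the reactant. C1-C2 rises to a triple bond, C7-C3 drops to a single bond, and C9-C7 and C3-C5 rise to double bonds. The oxygen atom stays bonded to C9 and C5. The changed group stands directly on C9, a bridgehead that loses a bond. The products are ethyne, made of C1 and C2, and a furan whose ring holds the oxygen atom, C9, C7, C3 and C5. In the 2-furyl member this furan carries a second furan ring on C9; in the difluoromethyl member it carries the difluoromethyl group there.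

The energies at both levels rest on the geometries optimised at B3LYP-D3(BJ)/def2-SVP; the zero of both barriers is the reactant at its lowest located minimum; the barriers are given in electronic energy, in the gas phase; at 1.0 kcal/mol or less a gap counts as too close to call. For the difluoromethyl member the barrier at B3LYP/def2-SVP is 37.2 kcal/mol, for the 2-furyl member it is 33.7 kcal/mol, a gap of 3.5 kcal/mol with the 2-furyl member as the lower. At B3LYP-D3(BJ)/def2-SVP one finds a barrier of 37.0 kcal/mol for the difluoromethyl member and of 33.7 kcal/mol for the 2-furyl member: the two lie 3.3 kcal/mol apart, and the 2-furyl member has the lower barrier. Between B3LYP/def2-SVP and B3LYP-D3(BJ)/def2-SVP the two barriers move by -0.2 kcal/mol (the difluoromethyl member) and 0.0 kcal/mol (the 2-furyl member); the gap, the 2-furyl member's barrier less the difluoromethyl member's, goes from -3.5 kcal/mol to -3.3 kcal/mol: a move of 0.2 kcal/mol. Across 202 counted pairs of 157 reactions in this class, barriers move by 0.4 kcal/mol in the median, gaps by 0.2 kcal/mol, each taken without its sign; in eight of ten pairs the gap moves by 0.4 kcal/mol at most; 92 of the pairs have a gap that is called at B3LYP/def2-SVP: at B3LYP-D3(BJ)/def2-SVP the order is kept in 88 of these, turned round in none and too close to call in 4; this pair is among those counted. Where a further pair of the class comes in, take the gap at B3LYP/def2-SVP as the estimate of the gap at B3LYP-D3(BJ)/def2-SVP, usually to within 0.4 kcal/mol; a barrier by itself moves by 0.4 kcal/mol in the median, at least twice as far as a gap (0.2 kcal/mol); none of these numbers says how accurate either level is. Worked on this pair: a move of 0.2 kcal/mol, within the allowance of 0.4 kcal/mol; the order of the two holds, with the 2-furyl member the lower at B3LYP/def2-SVP as at B3LYP-D3(BJ)/def2-SVP.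

How often such an estimate holds was counted on some computed cases of the class; for further cases it may hold less often.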